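The bonds to be made and broken carry their atom labels in `COC[S:7]C.Fc1cc(F)cc([C:6](=[O:8])[O:1][OH:9])c1>>COC[S@:7](C)=[O:9].Fc1cc(F)cc([C:6]([OH:8])=[O:1])c1`. As drawn, from left to right, this step is an oxidation of a sulfide or thiophene at sulfur by a peracid. Two bonds form, S7-O9 and H9-O8, and two break, O9-H9 and O9-O1. The sulfide is a small open-chain molecule with no formal charge on any atom. Its sulfur, S7, carries two carbon substituents and no oxygen. One substituent is a methyl group. The other is a methoxymethyl group, whose methylene carbon stands between S7 and an ether oxygen. The peracid is built on a six-membered benzene ring with two fluorine atoms, each meta to the ring carbon that bears C6. C6 is the carbonyl carbon of the peracid group, double-bonded to O8 and single-bonded to O1. O1 is joined to O9, and O9 carries H9, so the chain of the peracid group runs from C6 through O1 and O9 to H9. O9 is the oxygen that passes to S7, and it leaves O1 behind on the acid fragment. H9 passes from O9 to O8, the former carbonyl oxygen. Within the fragment that stays on the ring, O1-C6 rises to a double bond and C6-O8 drops to a single bond. The sulfur product is a sulfoxide: S7 now bears O9 beside its two carbon substituents and is drawn as a stereocentre of one defined configuration. The other product is a difluorobenzoic acid, with O1 as its carbonyl oxygen and O8 as its hydroxyl oxygen. Barriers from the separated molecules, in electronic energy, in the gas phase, on geometries optimised at B3LYP-D3(BJ)/def2-SVP. This step's barrier reads 7.1 kcal/mol at B3LYP/def2-SVP and 3.3 kcal/mol at B3LYP-D3(BJ)/def2-SVP, a move by -3.8 kcal/mol. Among the 56 steps of its class computed alike the median move is -3.8 kcal/mol; between -5.6 kcal/mol and -3.2 kcal/mol lie eight of ten: this step lies inside that span. What to allow for on a next step of this class computed alike: 1.8 kcal/mol around the barrier at B3LYP/def2-SVP with the class's median added, as in eight of ten or more of these steps. Held against this step: the sum, 3.3 kcal/mol, lies 0.0 kcal/mol from the barrier at B3LYP-D3(BJ)/def2-SVP, 3.3 kcal/mol: inside the allowance.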